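Take the drawing, `O=[C:6]1[CH:3]=[C:9](Cl)[C@H:1]1c1ccco1>>O=[C:6]=[CH:3]/[C:9](Cl)=[CH:1]\c1ccco1`, and you find a furan ring on C1, a chlorine on C9 and a doubly bonded oxygen on C6. As drawn, from left to right, this step is an electrocyclic ring opening of a cyclobutenone to a vinylketene. What is the molecule on the left? It is `O=[C:6]1[CH:3]=[C:9](Cl)[C@H:1]1c1ccco1`, a ketone built on a four-membered ring with one double bond inside that ring. And on the right? It is `O=[C:6]=[CH:3]/[C:9](Cl)=[CH:1]\c1ccco1`, an open chain with a ketene at one end and the furan ring at the other. Which bond is gone? C6-C1 breaks: this is the ring bond between the carbonyl carbon and the carbon that bears the furan ring. What is new on the product side? C6-C3 rises to a double bond, and C6 becomes the central carbon of the ketene. C9-C1 rises to a double bond as well, while C3-C9 drops to a single bond. What happens to the stereocentre? C1 is drawn as one on the left, and on the right it has become an alkene carbon. Where do the two substituents end up? On the left, the chlorine sits on one end of the ring double bond, and the furan ring sits on the carbon beside it. On the right, they stand at opposite ends of the C9-C1 double bond.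

A reaction energy here is the product side's energy less the reactant side's, taken between the minima at the two ends of the path; throughout this class one molecule becomes another; a single level serves throughout, B3LYP-D3(BJ)/def2-SVP in the gas phase, for geometries and harmonic frequencies too; each species counts as an ideal gas at 1 atm, 298.15 K. This step has an electronic reaction energy of -7.9 kcal/mol; in free energy it stands at -9.3 kcal/mol: a correction of -1.4 kcal/mol. The entropy term alone comes to -0.8 kcal/mol: as many molecules leave as entered, and what changes is mostly vibration; the rest of the correction, -0.6 kcal/mol, is zero-point energy and thermal enthalpy. Leaving the class aside and counting all 550 computed steps in which one molecule becomes another, none larger than 23 non-hydrogen atoms, +0.7 kcal/mol is the median correction, and from -1.8 kcal/mol to +3.6 kcal/mol lie four in five; so a step of no known class is estimated by its electronic reaction energy plus 0.7 kcal/mol, with 2.9 kcal/mol as the margin. Narrowed to this class (127 counted steps) the median correction is -1.6 kcal/mol and four in five fall between -2.4 kcal/mol and -0.8 kcal/mol; this step's own correction lies inside that range. The reaction energy in free energy of a further step of this class is estimated by its electronic reaction energy less 1.6 kcal/mol, the margin being 0.8 kcal/mol, as far as that range reaches from the median; such a margin covers the correction alone and says nothing of how accurate either reaction energy is. For this step the count of molecules alone leads to -7.2 kcal/mol, the calculation to -9.3 kcal/mol: a gap of 2.1 kcal/mol, inside the count's margin of 2.9 kcal/mol. The class's rule on this step: -7.9 kcal/mol less 1.6 kcal/mol gives -9.5 kcal/mol, 0.2 kcal/mol from the computed -9.3 kcal/mol, inside the class's margin of 0.8 kcal/mol; the nearer estimate is the class's.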